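Let us start with what sits on the reacting atoms of the two molecules on the board. The azide is `COC(=O)[N:2]=[N+:1]=[N-:7]`: N2 carries the ester group, N1 stands in the middle with the formal positive charge, and the terminal N7 carries no substituent and has the formal negative charge. The alkene is `COC(OC)/[CH:8]=[CH:4]/C`: C4 carries a methyl group, and C8 carries an acetal carbon with its two methoxy groups. Each alkene carbon also keeps one hydrogen.

Now we ask which end of the azide goes to which alkene carbon. There are two ways to join them. Path 1 is `COC(=O)[N:2]=[N+:1]=[N-:7].COC(OC)/[CH:8]=[CH:4]/C>>COC(=O)[N:2]1[N:1]=[N:7][C@@H:8](C(OC)OC)[C@@H:4]1C`, where N2-C4 and N7-C8 form. Path 2 is `COC(=O)[N:2]=[N+:1]=[N-:7].COC(OC)/[CH:8]=[CH:4]/C>>COC(=O)[N:2]1[N:1]=[N:7][C@H:4](C)[C@H:8]1C(OC)OC`, where N2-C8 and N7-C4 form. Two bonds form on each path, and each closes a ring of five atoms. On both paths, the bond between C4 and C8 drops to a single bond, and N2-N1 drops to a single bond.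

Before any energies, let us hear what a forecaster expected from the structures alone. The forecaster reasoned that the ester group would make the azide the electron-poor partner and the alkene the donor. It reasoned that N7 would be the electrophilic end of the azide. The forecaster thought that the methyl group on C4 would push electron density onto C8, which should then reach toward N7. The acetal carbon was expected to pull the opposite way, but the forecaster judged that this pull would be the weaker one. The forecaster argued that path 2 would set the ester on N2 next to the acetal carbon on C8. It thought that path 1 would pair the ester on N2 with the methyl group on C4. The forecaster expected that path 1 would have the lower barrier. The forecaster reasoned that a weak electronic bias should limit the gap between the two barriers.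

Energies are given in electronic energy at ωB97M-V/def2-TZVP//B3LYP-D3(BJ)/def2-SVP in the gas phase and a barrier is counted from the separated molecules, unless something else is named. As to the order of the two barriers, the blind forecast that path 1 would have the lower barrier does not hold: the barrier in electronic energy above the separated molecules at ωB97M-V/def2-TZVP//B3LYP-D3(BJ)/def2-SVP in the gas phase on path 2, 20.0 kcal/mol, is lower than that on path 1, 21.8 kcal/mol. The blind forecast of 1.5 kcal/mol for the gap by which path 1 would lie below the other, both barriers taken in electronic energy above the separated molecules at ωB97M-V/def2-TZVP//B3LYP-D3(BJ)/def2-SVP in the gas phase, came out 3.3 kcal/mol too large.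

Now we walk each path up to its saddle point, where the reacting atoms form a ring of five atoms: N2, N1, N7 and the two alkene carbons. How far have the new bonds come there? The bond orders are of Wiberg's kind, in the IAO basis, at B3LYP-D3(BJ)/def2-SVP. On path 1, N2-C4 stands at 30% of its change in bond order at the transition state of path 1, and N7-C8 stands at 34% of its change in bond order. Over on path 2, N2-C8 stands at 31% of its change in bond order at the transition state of path 2, and N7-C4 stands at 38% of its change in bond order.

We can now put the two saddle points on one energy scale. Here the barrier in electronic energy above the separated molecules at ωB97M-V/def2-TZVP//B3LYP-D3(BJ)/def2-SVP in the gas phase of path 2 lies 1.8 kcal/mol below that of path 1. Path 2 is favoured over path 1, of the paths computed.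

What do the two structures look like side by side? In the calculation, the two paths are about the same in the mean share of their change in bond order that the two forming bonds have made and the synchronicity, all at the transition state. Placed along the reaction coordinate, the transition state is early in both paths.

Past the saddle points lie the two ring products, `COC(=O)N1N=N[C@H](C)[C@H]1C(OC)OC` on path 2 and `COC(=O)N1N=N[C@@H](C(OC)OC)[C@@H]1C` on path 1. For these two, the reaction energy in electronic energy between the separate, relaxed molecules of the two sides at ωB97M-V/def2-TZVP//B3LYP-D3(BJ)/def2-SVP in the gas phase on path 1, -34.2 kcal/mol, and that on path 2, -34.7 kcal/mol, are about the same.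

We finish with the barriers from the functional that supplied the geometries: the barrier in electronic energy above the separated molecules at B3LYP-D3(BJ)/def2-SVP in the gas phase on path 2, 12.4 kcal/mol, is lower than that on path 1, 14.6 kcal/mol.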